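Next to the reacting atoms of `C#C[CH2:6][N:5]=[C:9](C)[CH3:8]` sit an ethynyl group, on the methylene carbon C6, and two methyl groups, on the imine carbon C9. The nitrogen N5 links these two carbons, by a single bond to C6 and by a double bond to C9. One of the two methyl carbons is C8, and one of the two hydrogens on C6 is H6. The molecule as drawn carries no formal charge and has no ring.

What does the reaction ask of this imine? It is drawn as `C#C[CH2:6][N:5]=[C:9](C)[CH3:8]>>C#C[CH:6]=[N+:5]=[C-:9]C.[CH4:8]`. A class means here the same pattern of bonds that form, break or change their order, between the same elements; its members are steps of two public data sets, computed anew.

Which bonds must change, and between which atoms? Two bonds break. C8-C9 is lost, and with it the imine carbon gives up one of its methyl groups. C6-H6 is lost as well, and the methylene carbon keeps one hydrogen. One bond forms: C8-H6 joins the departing methyl carbon to the hydrogen from C6. C6-N5 rises to a double bond. The ethynyl group and the remaining methyl group are drawn the same on both sides of the arrow.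

What comes out of the step? There are two molecules. One is methane, `[CH4:8]`, with H6 as the fourth hydrogen on C8. The other is `C#C[CH:6]=[N+:5]=[C-:9]C`, which is new in having two double bonds that meet at N5. C6 now bears the ethynyl group and one hydrogen, N5 bears a formal positive charge, and C9 bears a formal negative charge and one methyl group.

Gas phase, electronic energies, barriers from the minimum at the reactant end of the path; the geometries come from B3LYP-D3(BJ)/def2-SVP. This step's barrier is 87.3 kcal/mol at M06-2X/def2-TZVP and 88.0 kcal/mol at ωB97M-V/def2-TZVP: it moves by +0.7 kcal/mol. Eight of ten of the 79 steps of its class computed alike show a move between -0.1 kcal/mol and +0.8 kcal/mol, with a median of +0.4 kcal/mol: this step lies inside that span. Between M06-2X/def2-TZVP and ωB97M-V/def2-TZVP the class's median move is small, +0.4 kcal/mol: on a next step of this class computed alike it is the allowance that counts: 0.5 kcal/mol around the barrier at M06-2X/def2-TZVP with the median added, as in eight of ten or more of these steps. For this step too the sum came within the allowance: 87.7 kcal/mol, 0.3 kcal/mol from its barrier at ωB97M-V/def2-TZVP; without the median added the miss is 0.7 kcal/mol; this step is one of the 79 steps counted.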